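Student: In this ylide, which groups sit at the reacting atoms, and which bonds change between the two sides?

Tutor: Let us take it slowly, beginning with the drawing of the reactant, `C[N+:2](C)([CH2:9][CH3:4])[CH-:1]C1CCC1`. N2 bears a positive formal charge and four carbon substituents: two methyl groups, the methylene carbon C9 of an ethyl group, and C1. C1 bears a negative formal charge, one hydrogen and a cyclobutyl group. C4 is the methyl end of the ethyl group, and H4 is one of its three hydrogens. On the other side stand two molecules: ethene, `[CH2:4]=[CH2:9]`, and the amine `C[N:2](C)[CH2:1]C1CCC1`. As drawn, from left to right, this step is an alpha',beta elimination of a free ammonium ylide over five centres, the ylide carbon taking the beta hydrogen, giving an alkene and a tertiary amine.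

H4 passes from C4 to C1, so H4-C1 is the new bond and H4-C4 is gone. C9-N2 is gone as well, and that separates the two-carbon unit from N2. In ethene, C4 and C9 each hold two hydrogens, and C4-C9 rises to a double bond. In the amine, N2 has three carbon substituents and no formal charge. C1 has become a methylene carbon, also with no formal charge, and H4 is one of its two hydrogens.

Both levels are run on one set of geometries, from B3LYP-D3(BJ)/def2-SVP; a reaction energy is the difference between the separate, relaxed molecules of the two sides; all energies are electronic energies in the gas phase. At B3LYP-D3(BJ)/def2-SVP this step's reaction energy is -37.2 kcal/mol; at B3LYP-D3(BJ)/def2-TZVP it is -39.0 kcal/mol: a shift of -1.8 kcal/mol. Among the 35 steps counted for this class, the median shift is -2.2 kcal/mol, with eight of ten between -3.3 kcal/mol and -1.0 kcal/mol; this step is among those counted and lies inside that span. As to a further step of the class, the reaction energy at B3LYP-D3(BJ)/def2-TZVP is estimated as the one at B3LYP-D3(BJ)/def2-SVP less 2.2 kcal/mol, allowing 1.2 kcal/mol (how far that span reaches from its median); such a margin covers the move from one level to the other and says nothing of the error left at the second; a margin of more than half the median (1.2 kcal/mol on 2.2 kcal/mol) leaves the sign of the shift settled in eight cases of ten and its size open between -3.3 kcal/mol and -1.0 kcal/mol: what carries over is which way, not how far. For this step the rule yields -37.2 kcal/mol less 2.2 kcal/mol, that is -39.4 kcal/mol; at B3LYP-D3(BJ)/def2-TZVP the calculation gives -39.0 kcal/mol; the difference, 0.4 kcal/mol, is inside the margin; taken over unchanged, the value at B3LYP-D3(BJ)/def2-SVP would lie 1.8 kcal/mol from the one at B3LYP-D3(BJ)/def2-TZVP.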